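`C1CCC([NH2+:8][BH3-:4])C1.C[CH:7]=[O:9]`

Question: along the path of this step, where does the transition state lie, and how high is it?

Answer: two bonds have to be made, H8-O9 and H4-C7, and two have to be broken, H8-N8 and B4-H4. The reaction as drawn is `C1CCC([NH2+:8][BH3-:4])C1.C[CH:7]=[O:9]>>C1CCC([NH:8][BH2:4])C1.C[CH2:7][OH:9]`. As drawn, from left to right, this step is a transfer of two hydrogens from an amine borane to a carbonyl group.

On the left stand two molecules. In the first, N8 bears a formal plus charge and B4 a formal minus charge. N8 is bonded to B4, to H8, to a second hydrogen and to a carbon of the ring. That ring is a five-membered ring of carbons. B4 holds H4 and two other hydrogens. In the second molecule, C7 is doubly bonded to O9 and carries a methyl group and a hydrogen.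

The drawing sends H8 from N8 to O9 and H4 from B4 to C7, so the two hydrogens end up on the two atoms of the carbonyl group. On the right, C7-O9 drops to a single bond. N8 keeps one hydrogen and B4 keeps two, and both stand there with no formal charge. What the drawing leaves open is the height of the climb and the state of the four bonds on the way.

What follows is electronic energy at B3LYP-D3(BJ)/def2-SVP in the gas phase wherever nothing else is named, with each barrier counted from the complex of the two partners. The charges are IAO charges and the bond orders are of Wiberg's kind, in the IAO basis.

For H8 and H4, the two hydrogens that change partners, at 24% of the stretch of the path in which the bonds change the electronic energy at B3LYP-D3(BJ)/def2-SVP in the gas phase is 9.6 kcal/mol above the complex of the two partners, with H8-O9 at 1.53 Å (bond order 0.16), H4-C7 at 1.66 Å (0.20), H8-N8 at 1.06 Å (0.73), B4-H4 at 1.26 Å (0.75).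

Where does the transition state lie? The transition state comes at 39% of the stretch of the path in which the bonds change.

How high is the transition state? The calculation gives an 11.8 kcal/mol barrier in electronic energy above the complex of the two partners at B3LYP-D3(BJ)/def2-SVP in the gas phase. Beside it stands a 15.4 kcal/mol barrier in electronic energy above the complex of the two partners at ωB97M-V/def2-TZVP//B3LYP-D3(BJ)/def2-SVP in the gas phase.

How far have the four forming and breaking bonds come at that point? The four forming and breaking bonds have made 38% of their change in bond order at the transition state, on average: by that measure (under 40% early, over 60% late) it is early; where it lies on the way, in per cent of the stretch, is another measure. The path has a single stage.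

Look again at H8-N8 and B4-H4, the two bonds to be broken: at 74% of the stretch of the path in which the bonds change the electronic energy at B3LYP-D3(BJ)/def2-SVP in the gas phase is 4.9 kcal/mol below the complex of the two partners, with H8-O9 at 0.98 Å (bond order 0.76), H4-C7 at 1.12 Å (0.84), H8-N8 at 1.70 Å (0.11), B4-H4 at 1.78 Å (0.11). At 74% of that stretch the path is not yet at its end: the energy there lies 9.8 kcal/mol above the minimum at the product end of the path. The step has a -14.7 kcal/mol reaction energy in electronic energy between the minima at the two ends of the path at B3LYP-D3(BJ)/def2-SVP in the gas phase.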